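Two bonds to make and one to break: in `C/[CH:7]=[C:6](/C)[O:8][B:1](C)C.C[CH:5]=[O:2]>>C[C@@H:7]([C:6](C)=[O:8])[C@H:5](C)[O:2][B:1](C)C`, C7-C5 forms, B1-O2 forms, and O8-B1 breaks. The step drawn here, read from left to right, is an aldol addition of a boron enolate to an aldehyde over a ring of six in which boron passes from the enolate's oxygen to the aldehyde's. I read the rest off the drawing. On the left, C7 is doubly bonded to C6, and O8 on C6 carries the boron B1 with its two methyl groups. C5 is the aldehyde carbon, doubly bonded to O2. On the right, C7-C6 drops to a single bond. C6-O8 rises to a double bond. O2-C5 drops to a single bond. Boron is now bonded to O2, and C6 and O8 end up as a ketone group. That is the bookkeeping done.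

Next, the saddle point. I take it, and the minima on both sides, as optimised at B3LYP-D3(BJ)/def2-SVP. There the reacting atoms form a ring of six atoms, B1, O2, C5, C7, C6 and O8, and the shape is a boat.

Now I need energies. Two questions stand open. How high is this saddle point above the separated molecules? And how far does that height differ from one level to another?

What follows is electronic energy at B3LYP-D3(BJ)/def2-SVP in the gas phase wherever nothing else is named, with each barrier counted from the separated molecules. The calculation gives a 6.4 kcal/mol barrier in electronic energy above the separated molecules at B3LYP-D3(BJ)/def2-SVP in the gas phase. For the whole step it has a reaction energy in electronic energy between the separate, relaxed molecules of the two sides at B3LYP-D3(BJ)/def2-SVP in the gas phase that comes to -27.4 kcal/mol.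

That is my starting level. The structures stay as they are from here on. Every other level is a single point on them.

I take M06-2X/6-31G(d) next. The calculation now returns a 6.6 kcal/mol barrier in electronic energy above the separated molecules at M06-2X/6-31G(d)//B3LYP-D3(BJ)/def2-SVP in the gas phase. Its figure for the whole step is a reaction energy in electronic energy between the separate, relaxed molecules of the two sides at M06-2X/6-31G(d)//B3LYP-D3(BJ)/def2-SVP in the gas phase that comes to -30.5 kcal/mol. I note the shift and move on. Going from B3LYP-D3(BJ)/def2-SVP to M06-2X/6-31G(d)//B3LYP-D3(BJ)/def2-SVP, in electronic energy in the gas phase, moves the barrier, counted from the separated molecules, by 0.2 kcal/mol, which counts as about the same.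

One level remains: ωB97X-D/6-311+G(d,p). Again I keep the structures. This single point yields a 13.4 kcal/mol barrier in electronic energy above the separated molecules at ωB97X-D/6-311+G(d,p)//B3LYP-D3(BJ)/def2-SVP in the gas phase. For the whole step I write down a reaction energy in electronic energy between the separate, relaxed molecules of the two sides at ωB97X-D/6-311+G(d,p)//B3LYP-D3(BJ)/def2-SVP in the gas phase that comes to -28.0 kcal/mol. Now the shift against my starting level. Going from B3LYP-D3(BJ)/def2-SVP to ωB97X-D/6-311+G(d,p)//B3LYP-D3(BJ)/def2-SVP, in electronic energy in the gas phase, raises the barrier, counted from the separated molecules, by 7.0 kcal/mol.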